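What barrier does the step `CC(C)[C:4]#[CH:5].Cl[B:7](Cl)[Cl:1]>>CC(C)/[C:4](=[CH:5]/[B:7](Cl)Cl)[Cl:1]` have, how far does that barrier depend on the method of calculation, and what does its class allow for a next step?

As drawn, from left to right, this step is a haloboration of an alkyne, boron and the halogen adding to one side over four centres.

The bonds to be made are C5-B7 and C4-Cl1, and the bond to be broken is B7-Cl1. The alkyne is terminal: C5 carries one hydrogen, and C4 carries an isopropyl group. C5-C4 is drawn as a triple bond in the alkyne and as a double bond in the product. The second molecule is boron trichloride, in which B7 carries three chlorine atoms, Cl1 among them. In the product C5 carries B7, now with two chlorine atoms, C4 carries Cl1, and these two new bonds stand on the same side of the double bond as drawn.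

Gas phase, electronic energies, barriers from the separated molecules; the geometries come from B3LYP-D3(BJ)/def2-SVP. Between M06-2X/def2-TZVP and ωB97M-V/def2-TZVP this step's barrier moves by -2.6 kcal/mol: from 13.5 kcal/mol to 10.9 kcal/mol. Over 53 steps of the class, computed alike, that change has a median of -2.4 kcal/mol; its middle eight tenths run from -3.1 kcal/mol to -1.9 kcal/mol: this step lies inside that span. What carries over to a next step computed alike is the barrier at M06-2X/def2-TZVP plus the class's median, with an allowance of 0.7 kcal/mol, as an estimate of the barrier at ωB97M-V/def2-TZVP: in the class itself that held for eight of ten or more of the steps. With nothing added this step's barrier at M06-2X/def2-TZVP lies 2.6 kcal/mol from the one at ωB97M-V/def2-TZVP; the class's median brings it to 11.1 kcal/mol, which is 0.2 kcal/mol off: within the allowance. This step is one of the 53 steps counted.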